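As drawn, `C[C:2]([CH3:7])=[CH:3]/[CH:8]=[N:4]/c1ccc(Br)cc1>>C[C:2](=[CH2:7])/[CH:3]=[CH:8]\[NH:4]c1ccc(Br)cc1` places two methyl groups on C2, one of them C7 with its hydrogen H7, a single hydrogen each on C3 and C8, and a phenyl ring with bromine para to nitrogen on N4. The step drawn here, read from left to right, is a [1,5] sigmatropic shift of hydrogen from a methyl group, cis to the imine carbon and facing the lone pair of nitrogen, to the nitrogen of a 1-azadiene, giving a dienamine. In the reactant a double bond joins C2 to C3 and a second joins C8 to N4, with the single bond C3-C8 between them; the C8-N4 double bond is drawn with C3 and the phenyl ring trans. Hydrogen H7 passes from C7 to N4: the H7-C7 bond breaks and the H7-N4 bond forms. Along the chain between these two atoms, C7-C2 rises to a double bond, C2-C3 drops to a single bond, C3-C8 rises to a double bond, and C8-N4 drops to a single bond. The product has a methylene end at C7, an N4 bearing the former H7 and the phenyl ring, and a new C3-C8 double bond drawn with C2 and N4 cis. Both barriers are electronic energies in the gas phase, counted from the reactant at its lowest located minimum, on geometries from B3LYP-D3(BJ)/def2-SVP. This step's barrier is 28.5 kcal/mol at M06-2X/def2-TZVP and 29.1 kcal/mol at ωB97M-V/def2-TZVP: it moves by +0.6 kcal/mol. The moves of 193 steps computed alike in its class have the median +0.5 kcal/mol; eight of ten moves range from +0.2 kcal/mol to +0.8 kcal/mol: this step lies inside that span. Take the barrier at M06-2X/def2-TZVP of a next step computed alike and add the median of its class; the barrier at ωB97M-V/def2-TZVP should lie within 0.3 kcal/mol of that: in the class itself that held for eight of ten or more of the steps. The bare distance between this step's two barriers is 0.6 kcal/mol; after the median is added the sum, 29.0 kcal/mol, stands 0.1 kcal/mol away, within the allowance. This step is itself among the 193 steps counted.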